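Question: in `O=[C:3]1[CH2:8]/[C:9](=C\Cc2ccccc2)[O:7]1>>O=[C:3]=[O:7].C(Cc1ccccc1)=[C:9]=[CH2:8]`, which bonds between the labelled atoms have to be made and broken, and how far is the barrier of this step corrected? As drawn, from left to right, this step is a loss of carbon dioxide from a 4-alkylidene beta-lactone to an allene. C8-C3 and O7-C9 have to be broken, and no bond forms between atoms that are apart in the reactant. The reactant holds a four-membered ring of C3, C8, C9 and O7. C3 is the carbonyl carbon of the lactone: it bears a doubly bonded oxygen outside the ring and is joined to O7 and C8. C8 is a methylene carbon between C3 and C9. C9 is joined to O7 and C8 and carries an exocyclic double bond to a carbon bearing one hydrogen and a benzyl group. C3-O7 rises to a double bond, which leaves C3 with two double bonds to oxygen in carbon dioxide, a molecule of its own. C8-C9 rises to a double bond, which leaves C9 in the allene with two double bonds, one to the methylene end C8 and one to the carbon bearing the benzyl group. In this class one molecule passes through the saddle point; its barriers here are measured from the reactant at its lowest located minimum, at B3LYP-D3(BJ)/def2-SVP, gas phase, on that level's own geometries and harmonic frequencies. Zero-point energy is what a molecule's vibrations keep at absolute zero; a barrier takes in its change from starting point to saddle point. This step's barrier goes from 47.5 kcal/mol in electronic energy to 44.4 kcal/mol with zero-point energy: by -3.1 kcal/mol. The class is counted over 60 steps: their median correction is -3.0 kcal/mol, and four in five of them fall between -3.3 kcal/mol and -2.7 kcal/mol; the step told here lies inside that range. The rule to carry over: electronic barrier less 3.0 kcal/mol gives the barrier with zero-point energy, within 0.3 kcal/mol for at least four in five counted steps. Here: 44.5 kcal/mol with the median correction, 44.4 kcal/mol by the calculation: 0.1 kcal/mol apart, inside the margin.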